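The bonds to be made and the bonds to be reduced in order are named by the labels of this scheme: `[N-:1]=[N+:8]=[O:6].CC(=O)OC[CH:9]=[C:5](C)C>>CC(=O)OC[C@@H:9]1[O:6][N:8]=[N:1][C:5]1(C)C`. The step drawn here, read from left to right, is a 1,3-dipolar cycloaddition of nitrous oxide to an alkene. The two bonds to be made are O6-C9 and N1-C5. O6-N8 drops to a single bond, and C9-C5 drops to a single bond. Nothing breaks apart as drawn: N1 stays attached to N8, N8 to O6, and C9 to C5. N1-N8 is drawn as a double bond on both sides of the scheme. Nitrous oxide, `[N-:1]=[N+:8]=[O:6]`, is a chain of three atoms joined by two drawn double bonds. N1 stands at one end with the formal negative charge, N8 stands between N1 and O6 with the formal positive charge, and O6 stands at the other end, uncharged. The alkene, `CC(=O)OC[CH:9]=[C:5](C)C`, is prenyl acetate, and its double bond joins C9 to C5. C9 carries one hydrogen and a methylene group, and that methylene group is attached to the alcohol oxygen of the acetate ester. C5 carries two methyl groups and no hydrogen. The ester group, the methylene group and the two methyl groups hold no bond that changes. The two ends of the nitrous oxide chain meet the two alkene carbons in a definite sense: the oxygen end goes to C9, the carbon with the hydrogen, and the nitrogen end goes to C5, the carbon with the two methyl groups. The product, `CC(=O)OC[C@@H:9]1[O:6][N:8]=[N:1][C:5]1(C)C`, holds a new ring of five atoms, in the sequence O6, N8, N1, C5, C9, and it carries no formal charges. C5 is now a quaternary carbon, bearing N1, C9 and its two methyl groups. C9 bears O6, its hydrogen, the methylene group and C5, and it is drawn as a stereocentre. Counted from the separated molecules; in this class two molecules meet at the saddle point; all at B3LYP-D3(BJ)/def2-SVP, geometries and harmonic frequencies too, as ideal gases at 298.15 K and 1 atm each. The Gibbs free energy of activation is the electronic barrier plus the changes in zero-point energy and thermal enthalpy, plus the entropy term, which is minus the temperature times the change in entropy. The barrier goes from 24.6 kcal/mol in electronic energy to 36.8 kcal/mol in free energy: by +12.2 kcal/mol. By itself the entropy term is +12.3 kcal/mol: two molecules that moved freely are one unit at the saddle point, and that motion is now vibration. In the 76 reactions counted for this class the median correction is +12.0 kcal/mol, four in five from +11.7 kcal/mol to +12.3 kcal/mol; here it lies inside that range. Among these reactions a correction of +12.0 kcal/mol brought the electronic barrier to the one in free energy, within a margin of 0.3 kcal/mol, in at least four cases in five. Here: 24.6 kcal/mol plus 12.0 kcal/mol makes 36.6 kcal/mol, against 36.8 kcal/mol computed: 0.2 kcal/mol apart, inside the margin.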